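`[H]/N=[C:7]1/[N:5]=[C:1](OC)C[O:4]1`

Look at the four atoms in which the bonds change: C1, N5, C7 and O4. At the saddle point these reacting atoms form a ring of four atoms, and all that happens in this step happens among them.

Start from the reactant, `[H]/N=[C:7]1/[N:5]=[C:1](OC)C[O:4]1`. It is a five-membered ring as drawn. O4 is bonded to C7, the carbon that carries the imine group outside the ring. N5 lies between C7 and C1, and C1 carries the methoxy group. A methylene group joins C1 to O4 on the other side.

Now the product, `CO[C:1]1([N:5]=[C:7]=N)C[O:4]1`. What has become of the oxygen? It has left one carbon for the other. The bond C7-O4 breaks and the bond C1-O4 forms. O4, the methylene carbon and C1 now make a three-membered ring as drawn. And the nitrogen? C1-N5 drops to a single bond, while C7-N5 rises to a double bond, so that C7 ends up doubly bonded to nitrogen on both sides, in a chain that hangs from C1.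

The saddle point and the two minima beside it were optimised at B3LYP-D3(BJ)/def2-SVP. All other levels are single points on those geometries. You can put two questions. How high is the barrier at each level? And by how much does the number move when you leave the level of the geometries?

A convention comes before any energy: energies are given in electronic energy at B3LYP-D3(BJ)/def2-SVP in the gas phase, unless something else is named, and a barrier is counted from the minimum at the reactant end of the path.

How high is the climb, then? For this migration of oxygen, with the saddle point and the minima on both sides kept as optimised at B3LYP-D3(BJ)/def2-SVP, the barrier in electronic energy above the minimum at the reactant end of the path in the gas phase comes to 60.6 kcal/mol at B3LYP-D3(BJ)/def2-SVP, 61.1 kcal/mol at B3LYP/def2-SVP, 66.6 kcal/mol at M06-2X/def2-TZVP and 64.6 kcal/mol at ωB97M-V/def2-TZVP.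

The reaction energy gets a paragraph of its own. To begin with, you find a 38.3 kcal/mol reaction energy in electronic energy between the minima at the two ends of the path at B3LYP-D3(BJ)/def2-SVP in the gas phase. Beside it stands a 38.0 kcal/mol reaction energy in electronic energy between the minima at the two ends of the path at B3LYP/def2-SVP//B3LYP-D3(BJ)/def2-SVP in the gas phase. Next comes a 36.6 kcal/mol reaction energy in electronic energy between the minima at the two ends of the path at M06-2X/def2-TZVP//B3LYP-D3(BJ)/def2-SVP in the gas phase. The fourth value is a 39.0 kcal/mol reaction energy in electronic energy between the minima at the two ends of the path at ωB97M-V/def2-TZVP//B3LYP-D3(BJ)/def2-SVP in the gas phase.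

Now take the barriers again, this time as shifts, in the same order of levels. To start, going from B3LYP-D3(BJ)/def2-SVP to B3LYP/def2-SVP//B3LYP-D3(BJ)/def2-SVP, in electronic energy in the gas phase, moves the barrier, counted from the minimum at the reactant end of the path, by 0.4 kcal/mol, which counts as about the same. What about the next level? There, going from B3LYP-D3(BJ)/def2-SVP to M06-2X/def2-TZVP//B3LYP-D3(BJ)/def2-SVP, in electronic energy in the gas phase, raises the barrier, counted from the minimum at the reactant end of the path, by 6.0 kcal/mol. And for the remaining one, going from B3LYP-D3(BJ)/def2-SVP to ωB97M-V/def2-TZVP//B3LYP-D3(BJ)/def2-SVP, in electronic energy in the gas phase, raises the barrier, counted from the minimum at the reactant end of the path, by 3.9 kcal/mol.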